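On seeing the structures the forecaster thought of the allyl group on the charged nitrogen. The reaction as drawn is `O[C@@H]1[C@@H](CN[C@H]2CCc3ccccc32)[N@@+:3]([CH2:6][CH:4]=[CH2:1])([O-:7])C[C@@H]1O>>c12ccccc2[C@@H](NC[C@H]2[N:3](C[C@@H]([C@@H]2O)O)[O:7][CH2:1][CH:4]=[CH2:6])CC1`.

Read left to right, the step is a [2,3]-sigmatropic shift of an N-allyl amine oxide.

The drawn reactant holds a five-membered ring with one ring nitrogen and two hydroxyl groups. That nitrogen is N3. It carries a formal positive charge, bears O7 as the oxide oxygen and holds the allyl group through C6. Within the allyl group C6 is joined to C4, and C4 is double-bonded to C1. Between the two drawn structures C1-O7 forms and C6-N3 breaks, while C4-C6 rises to a double bond and C1-C4 becomes a single bond.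

What should the transition state look like? The forecaster reasoned that neutralising the charge-separated nitrogen-oxygen unit would make the step clearly release energy, and that this would favour an early transition state. It expected C6-N3 to be only moderately stretched and C1-O7 to be long there. It also expected the two distances to stay fairly balanced, and it argued that the short tether would force the two ends to interact.

How high should the barrier be? The forecaster argued that the ring hydroxyl group and the side-chain amine hydrogen would bind to the oxide oxygen in the reactant, but it was mistaken about the hydroxyl, as both ring hydroxyl groups are drawn trans to O7 and cannot reach it. It reasoned that these assumed contacts would weaken as negative charge drained from O7, and that this would raise the barrier above that of a bare amine oxide. On the same assumption, it judged that these contacts should add to the figure for a simple allyl amine oxide.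

Both energies and geometries come from OrbMol v2 (a neural network potential). Throughout, barriers start from the minimum at the start of the path, in gas-phase electronic energy, unless said otherwise.

How does the product compare in energy with the reactant? The calculation shows a reaction energy that comes to -5.5 kcal/mol from one end of the path to the other.

How high is the step? The saddle point stands at a barrier of 23.2 kcal/mol. The blind forecast of 22.0 kcal/mol for the barrier lies 1.2 kcal/mol under the calculated value. The barrier rests on one starting conformer.

How much of each bond is present at the transition state? Here the bond orders are of Wiberg's kind, by GFN2-xTB. The transition state carries a bond order of 0.42 for C1-O7 in the transition structure and a bond order of 0.37 for C6-N3. Within the allyl group the same structure carries a bond order of 1.47 for C4-C6 and a bond order of 1.44 for C1-C4.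

And the lengths of the two bonds that form and break? The reactant has C6-N3 measuring 1.51 Å at the reactant end of the path. The transition state has C6-N3 of length 2.00 Å at the transition state. The forecast of 1.97 Å for C6-N3 is 0.03 Å shorter than the calculated value. The product shows C1-O7 of length 1.43 Å at the end of the path, and the transition state shows C1-O7 measuring 1.95 Å in the transition structure. The forecast of 2.08 Å for C1-O7 is 0.13 Å longer than the calculated value. The potential imitates ωB97M-V with def2-TZVPD. To agree with DFT on similar steps, the energy of the saddle point was lowered by three tenths of a kcal/mol.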